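A: Start with the reactant, `C[N:6](O[C:7](O)=[O:8])[C:2]#N`. N6 carries three things: a methyl group, the cyano carbon C2, and an oxygen that links it to C7. C7 is the carbon of a carbonic acid unit, with a hydroxyl group and the doubly bonded O8.

B: And the product?

A: `C[N:6]1O[C:7]1(O)[O:8][C:2]#N`. N6, the linking oxygen and C7 now make a three-membered ring. C7 keeps its hydroxyl group, and O8 holds the cyano carbon C2. Written whole, the step is `C[N:6](O[C:7](O)=[O:8])[C:2]#N>>C[N:6]1O[C:7]1(O)[O:8][C:2]#N`.

B: Then let me list the changes. N6-C7 forms. C2-O8 forms. N6-C2 breaks. C7-O8 drops to a single bond.

A: Yes. The cyano group leaves nitrogen and ends on oxygen, while nitrogen takes hold of the carbon that oxygen sits on.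

B: The reacting atoms are N6, C7, O8 and C2, a ring of four atoms at the transition state. What is open, then? I see three questions. Do the bonds change together or one after the other? Where on the path does the transition state lie? How high is the barrier?

A: Let us walk the path from the reactant end. Two conventions are needed for that. On energies, unless something else is named, an energy here is an electronic energy at B3LYP-D3(BJ)/def2-SVP in the gas phase, and a barrier is counted from the minimum at the reactant end of the path. On bonds, bond orders are Wiberg bond orders in the IAO basis.

B: Take a point in the opening part of the stretch. What I want to see there is how N6 stands to C7 and how O8 stands to C2, with the old bond from N6 to the cyano carbon beside them.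

A: In the calculation, at 25% of the stretch of the path in which the bonds change the electronic energy at B3LYP-D3(BJ)/def2-SVP in the gas phase is 60.5 kcal/mol above the minimum at the reactant end of the path, with N6-C7 at 1.69 Å (bond order 0.34), C2-O8 at 1.99 Å (0.15), N6-C2 at 1.40 Å (1.03).

B: Three bonds, three different states. Is there a sequence between the ring closure and the arrival of the cyano group on O8?

A: As for those two, along the path C2-O8 lags behind N6-C7.

B: And the ring closure against the bond that has to go?

A: Along the path N6-C2 lags behind N6-C7.

B: Next question: where does the top of the path lie?

A: The computed path has it that the transition state comes at 59% of the stretch of the path in which the bonds change.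

B: Then look beyond it. The thing to check on the product side is what remains between N6 and C2, and what O8 has made of its hold on the cyano carbon.

A: Past the top, at 76% of the stretch of the path in which the bonds change the electronic energy at B3LYP-D3(BJ)/def2-SVP in the gas phase is 76.3 kcal/mol above the minimum at the reactant end of the path, with N6-C7 at 1.43 Å (bond order 0.85), C2-O8 at 1.42 Å (0.91), N6-C2 at 1.80 Å (0.37).

B: That leaves the height. What does the path itself say?

A: The optimised saddle point gives a barrier in electronic energy above the minimum at the reactant end of the path at B3LYP-D3(BJ)/def2-SVP in the gas phase that comes to 81.9 kcal/mol.

B: And with single-point energies on the same geometries?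

A: There the step has a barrier in electronic energy above the minimum at the reactant end of the path at ωB97M-V/def2-TZVP//B3LYP-D3(BJ)/def2-SVP in the gas phase that comes to 79.2 kcal/mol.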